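A: In `C[C@H:8]1[CH2:7][C:4](C2CCC2)=[N:9]1>>C/[CH:8]=[N:9]\[C:4](C1CCC1)=[CH2:7]` one bond has to be broken, C7-C8, and no pair of unbonded atoms has to be joined. The other three bonds on the list stay in place. C7-C4 rises to a double bond. N9-C8 rises to a double bond. C4-N9 drops to a single bond.

B: Where do the substituents stand?

A: The reactant has a four-membered ring. Its members are C4, C7, C8 and N9. C4 carries the cyclobutyl group, C8 carries a methyl group and one hydrogen, and C7 is a methylene carbon. On the right, the atoms form an open chain in the order C8, N9, C4, C7, with a methylene end at C7.

B: And the neighbours of each atom?

A: N9 is bonded to C4 and C8 on both sides. C4 keeps the cyclobutyl group, C7 and N9. C8 keeps its methyl group, its hydrogen and N9, and C7 is lost from it. No bond of the cyclobutyl group stands among those that change.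

A: The step drawn here, read from left to right, is a four-electron ring opening of a 1-azetine.

B: Then what is open? How high is the barrier? How many stages does the path have? Where on the path does the transition state lie?

A: We can walk along the path for those. Unless something else is named, an energy here is an electronic energy at B3LYP-D3(BJ)/def2-SVP in the gas phase, and a barrier is counted from the minimum at the reactant end of the path. By bond order is meant the Wiberg bond order in the IAO basis, by charge the IAO charge. On the climb, the bond to watch is C7-C8, the one ring bond that breaks. 27% into the stretch of the path in which the bonds change, the electronic energy at B3LYP-D3(BJ)/def2-SVP in the gas phase stands at 33.8 kcal/mol above the minimum at the reactant end of the path; C7-C8 is 2.01 Å long (bond order 0.76).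

B: Take the stages and the saddle point's place next.

A: The path has a single stage. The transition state comes at 43% of the stretch of the path in which the bonds change.

B: What does the molecule look like at that saddle point?

A: C7-C8 is again the bond to read there. 43% into the stretch of the path in which the bonds change, the electronic energy at B3LYP-D3(BJ)/def2-SVP in the gas phase stands at 38.4 kcal/mol above the minimum at the reactant end of the path; C7-C8 is 2.16 Å long (bond order 0.55). The calculation gives a barrier in electronic energy above the minimum at the reactant end of the path at B3LYP-D3(BJ)/def2-SVP in the gas phase that comes to 38.4 kcal/mol, and right beside it stands a barrier in electronic energy above the minimum at the reactant end of the path at ωB97M-V/def2-TZVP//B3LYP-D3(BJ)/def2-SVP in the gas phase that comes to 42.0 kcal/mol.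

B: How does the saddle point stand with respect to the bond changes?

A: Judged by how far the bond changes have come, the transition state is central.

B: And the breaking bond on its own?

A: C7-C8 reaches half of its change at 46% of the stretch of the path in which the bonds change.

B: What is there to see at the last point of the stretch?

A: Look once more at C7-C8, the link between the methylene carbon and the carbon with the methyl group. 100% into the stretch of the path in which the bonds change, the electronic energy at B3LYP-D3(BJ)/def2-SVP in the gas phase stands at 10.0 kcal/mol above the minimum at the reactant end of the path; C7-C8 is 2.63 Å long (bond order 0.09). The point at 100% of that stretch is not the path's end: its energy stands 14.5 kcal/mol above the minimum at the product end of the path. The step has a reaction energy in electronic energy between the minima at the two ends of the path at B3LYP-D3(BJ)/def2-SVP in the gas phase that comes to -4.5 kcal/mol.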